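A: The forecaster could see the drawn structures, the bonds that change, the level, the medium and what was asked. It could see no number of the calculation.

B: Then read the drawing as it could.

A: The step is written `COC(=O)c1ccc([C:7]2=[CH:6][CH2:5]O[CH2:8]2)cc1>>COC(=O)c1ccc(-[c:7]2[cH:6][cH:5]o[cH:8]2)cc1.[H][H]`. The reactant ring is five-membered and holds one oxygen. That oxygen links C5 and C8, each of which carries one hydrogen that leaves: H5 on C5, H8 on C8. C6-C7 is drawn as a double bond, and C7 bears a benzene ring with an ester group in the para position.

B: And what has to change?

A: H5-H8 forms, and H5-C5 and C8-H8 break. C5-C6 rises to a double bond, C7-C8 rises to a double bond, and C6-C7 drops to a single bond.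

B: What is the step, as drawn?

A: The step drawn here, read from left to right, is a loss of dihydrogen from a five-membered ring (a 1,4-elimination across the ring).

B: How would one get from there to a barrier?

A: The forecaster reasoned that H5-C5 and C8-H8 would both have to break for only H5-H8 and one extra pi bond in return. It argued that the drive toward the furan ring would lower the barrier. It thought that the two hydrogens would have to approach each other across the ring. The aryl group was thought to be largely a spectator. The ester group was thought to be too remote to affect the hydrogen transfer. The forecaster guessed a figure for the barrier from these terms.

B: And the shape of the transition state?

A: The forecaster pictured a roughly symmetric structure. It expected H5-H8 to be largely made at that point and H5-C5 and C8-H8 to be moderately extended. The forecaster guessed one length for H5-H8 and one for C8-H8. It concluded that the transition state would be central.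

B: Now the calculation. How high is the climb?

A: For the energies, barriers are counted from the minimum at the reactant end of the path; unless something else is named they are given in free energy (harmonic, 1 atm), in the gas phase, at M06-2X/def2-TZVP//B3LYP-D3(BJ)/def2-SVP. The calculation gives a barrier in free energy (harmonic, 1 atm) above the minimum at the reactant end of the path at M06-2X/def2-TZVP//B3LYP-D3(BJ)/def2-SVP in the gas phase that comes to 52.1 kcal/mol. The blind forecast of 50.0 kcal/mol for the barrier in free energy (harmonic, 1 atm) above the minimum at the reactant end of the path at M06-2X/def2-TZVP//B3LYP-D3(BJ)/def2-SVP in the gas phase lies 2.1 kcal/mol under the calculated value.

B: And the two ends of the path, set against each other?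

A: For the overall change the computed value is a 4.3 kcal/mol reaction energy in free energy (harmonic, 1 atm) between the minima at the two ends of the path at M06-2X/def2-TZVP//B3LYP-D3(BJ)/def2-SVP in the gas phase.

B: Does the path pause on the way?

A: The path runs in one stage. The saddle point has a single imaginary frequency of 1590i cm-1. H5-H8 makes up 52% of the stretching of the three forming and breaking bonds in the imaginary mode. H5-C5 makes up 24% of the stretching of the three forming and breaking bonds in the imaginary mode, and C8-H8 makes up 24% of the stretching of the three forming and breaking bonds in the imaginary mode.

B: So to the geometry. Take the new bond.

A: For what comes next, by bond order is meant the Wiberg bond order in the IAO basis, by charge the IAO charge, at B3LYP-D3(BJ)/def2-SVP. The new bond ends with H5-H8 measuring 0.76 Å at the product end of the path. The computed geometry shows H5-H8 measuring 1.06 Å at the transition state. The forecast of 0.98 Å for H5-H8 is 0.08 Å shorter than the calculated value and counts as a hit.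

B: And the bonds that break?

A: The path begins with C8-H8 measuring 1.11 Å at the reactant end of the path. The optimised structure has C8-H8 measuring 1.50 Å at the transition state. The forecast of 1.42 Å for C8-H8 is 0.08 Å shorter than the calculated value and counts as a hit. The other one starts from H5-C5 measuring 1.11 Å at the reactant end of the path. H5-C5 at the transition state, 1.52 Å, and C8-H8, 1.50 Å, are about the same.

B: How do the ring bonds look at that point?

A: The ring carries a bond order of 1.26 for C5-C6 at the transition state, a bond order of 1.20 for C7-C8 and a bond order of 1.54 for C6-C7.

B: And the hydrogens on their way out?

A: They start with 0.13 e on H5 at the reactant end of the path and 0.12 e on H8. Next come 0.00 e on H5 at the transition state and 0.01 e on H8.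

B: How far have the three bonds come, then?

A: They come to a bond order of 0.42 for H5-H8, a bond order of 0.45 for H5-C5 and a bond order of 0.47 for C8-H8. By bond order, H5-H8 is less far along than the largely made bond that the forecaster expected. At the transition state, H5-C5 and C8-H8 are about equally far along, and along the path H5-C5 and C8-H8 change together. On average the three forming and breaking bonds stand at 48% of their change in bond order at the transition state. The blind forecast that the transition state would be central holds: this is a central transition state.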